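Question: for the ring closure of `C[C:3](C)=[C:4](O)/[N:1]=[CH:9]\N` to `CC1(C)C(O)=NC1N`, how high is the barrier at each of the levels applied to the optimised saddle point and the minima on both sides?

Answer: at the saddle point the reacting atoms N1, C4, C3 and C9 form a ring of four atoms, and every bond that changes lies in it. With labels the step is `C[C:3](C)=[C:4](O)/[N:1]=[CH:9]\N>>C[C:3]1(C)[C:4](O)=[N:1][CH:9]1N`. In the reactant C3 carries two methyl groups and is double-bonded to C4. C4 bears the hydroxyl group and is singly bonded to N1. N1 is double-bonded to C9, and C9 holds the amino group and one hydrogen. The two ends of this chain are C3 and C9, and they are unconnected in the reactant. The product joins them, so C3-C9 forms. Around it the other bonds of the chain trade places as drawn. C4-C3 drops to a single bond. C4-N1 rises to a double bond. C9-N1 drops to a single bond. One bond forms and none breaks, and the product as drawn is a four-membered ring with the two methyl groups on one carbon, the hydroxyl group on the next and the amino group on the third.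

Two things are open. How high does the saddle point stand above the open chain? By how much does that height differ when the energies are taken at the other levels, each as a single point on the optimised structures? The convention comes first: the level is B3LYP-D3(BJ)/def2-SVP in the gas phase and the energies are given in electronic energy, unless something else is named; a barrier is counted from the minimum at the reactant end of the path.

For the climb from the open chain to the closing ring, the barrier in electronic energy above the minimum at the reactant end of the path in the gas phase, always with the saddle point and the minima on both sides as optimised at B3LYP-D3(BJ)/def2-SVP, comes to 46.2 kcal/mol at B3LYP-D3(BJ)/def2-SVP, 46.0 kcal/mol at B3LYP/def2-SVP, 49.3 kcal/mol at M06-2X/def2-TZVP and 47.1 kcal/mol at ωB97M-V/def2-TZVP.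

The reaction energies answer a separate question, namely where the closed ring stands against the open chain. The geometry's own level yields a reaction energy of 11.4 kcal/mol in electronic energy between the minima at the two ends of the path at B3LYP-D3(BJ)/def2-SVP in the gas phase. Next comes a reaction energy of 11.3 kcal/mol in electronic energy between the minima at the two ends of the path at B3LYP/def2-SVP//B3LYP-D3(BJ)/def2-SVP in the gas phase. The third value is a reaction energy of 8.5 kcal/mol in electronic energy between the minima at the two ends of the path at M06-2X/def2-TZVP//B3LYP-D3(BJ)/def2-SVP in the gas phase. The fourth is a reaction energy of 5.6 kcal/mol in electronic energy between the minima at the two ends of the path at ωB97M-V/def2-TZVP//B3LYP-D3(BJ)/def2-SVP in the gas phase.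

What remains is the shift of each barrier against the geometry's own level, in the same order of levels. To begin, set against B3LYP-D3(BJ)/def2-SVP, B3LYP/def2-SVP//B3LYP-D3(BJ)/def2-SVP moves the barrier, counted from the minimum at the reactant end of the path, by 0.1 kcal/mol, which counts as about the same, both in electronic energy in the gas phase. Then, set against B3LYP-D3(BJ)/def2-SVP, M06-2X/def2-TZVP//B3LYP-D3(BJ)/def2-SVP raises the barrier, counted from the minimum at the reactant end of the path, by 3.2 kcal/mol, both in electronic energy in the gas phase. Finally, set against B3LYP-D3(BJ)/def2-SVP, ωB97M-V/def2-TZVP//B3LYP-D3(BJ)/def2-SVP moves the barrier, counted from the minimum at the reactant end of the path, by 0.9 kcal/mol, which counts as about the same, both in electronic energy in the gas phase.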